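Look at the two molecules before anything else. The diene `C[C:4]1=[CH:6]C[CH:3]=[CH:9]1` is a five-membered ring, and its methyl group sits on C4, next to the reacting end C6. The other reacting end is C3, with C9 between C3 and C4. The partner `[CH2:7]=[C:2](F)C=O` carries both a fluorine and an aldehyde group on C2, while C7 is a bare methylene end. Which bonds must change? C6-C2 forms and C3-C7 forms, C4-C9 rises to a double bond, C4-C6, C3-C9 and C2-C7 drop to single bonds, and the product `C[C:4]1=[CH:9][C@@H:3]2C[C@H:6]1[C@@:2](F)(C=O)[CH2:7]2` is bicyclic, with C2 bearing four non-hydrogen neighbours. The reacting atoms make a ring of six at the transition state, and the approach treated is exo, with the aldehyde's carbonyl group s-cis to the C2-C7 double bond.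

What would you say without a computer? The forecaster reasoned that the aldehyde group makes the alkene a good partner for this diene, and it reasoned that the methyl group helps the match. The forecaster argued that the ring spares the diene any cost of reaching its reactive shape. The fluorine on C2 was expected to repel the incoming diene and so to push the barrier above that of the plain aldehyde case. For the reaction energy the forecaster reasoned that two pi bonds are traded for two sigma bonds, so a strong release of energy should result.

You need a convention now: energies are given in electronic energy at ωB97M-V/def2-TZVP//B3LYP-D3(BJ)/def2-SVP in the gas phase, unless something else is named, and a barrier is counted from the separated molecules. On those terms the saddle point stands behind an 11.6 kcal/mol barrier in electronic energy above the separated molecules at ωB97M-V/def2-TZVP//B3LYP-D3(BJ)/def2-SVP in the gas phase. The blind forecast of 13.0 kcal/mol for the barrier in electronic energy above the separated molecules at ωB97M-V/def2-TZVP//B3LYP-D3(BJ)/def2-SVP in the gas phase was 1.4 kcal/mol too high, which counts as a hit. On the far side of the step lies a reaction energy of -33.8 kcal/mol in electronic energy between the separate, relaxed molecules of the two sides at ωB97M-V/def2-TZVP//B3LYP-D3(BJ)/def2-SVP in the gas phase. As to that number, the blind forecast of -32.0 kcal/mol for the reaction energy in electronic energy between the separate, relaxed molecules of the two sides at ωB97M-V/def2-TZVP//B3LYP-D3(BJ)/def2-SVP in the gas phase was 1.8 kcal/mol too high, which counts as a hit.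

Is that the only barrier you can quote? Walk through the kinds of energy. With vibrations at rest included you get a 13.4 kcal/mol barrier in electronic energy with zero-point energy above the separated molecules at ωB97M-V/def2-TZVP//B3LYP-D3(BJ)/def2-SVP in the gas phase. Next comes a 12.8 kcal/mol barrier in enthalpy above the separated molecules at ωB97M-V/def2-TZVP//B3LYP-D3(BJ)/def2-SVP in the gas phase. The free energy of activation is the free energy of the transition state minus that of the starting molecules, thermal and entropic terms included. Here the calculation yields a 26.6 kcal/mol barrier in free energy (harmonic, 1 atm) above the separated molecules at ωB97M-V/def2-TZVP//B3LYP-D3(BJ)/def2-SVP in the gas phase. Treat the soft vibrations differently and you read a 26.9 kcal/mol barrier in free energy (low modes after Grimme, 1 atm) above the separated molecules at ωB97M-V/def2-TZVP//B3LYP-D3(BJ)/def2-SVP in the gas phase. Change the standard state as well and you have a 25.0 kcal/mol barrier in free energy (low modes after Grimme, 1 M) above the separated molecules at ωB97M-V/def2-TZVP//B3LYP-D3(BJ)/def2-SVP in the gas phase.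

How does the functional matter? Keep the geometries: with the saddle point and the minima on both sides kept as optimised at B3LYP-D3(BJ)/def2-SVP, the barrier in electronic energy above the separated molecules in the gas phase comes to 4.1 kcal/mol at B3LYP-D3(BJ)/def2-SVP, 8.6 kcal/mol at B3LYP-D3(BJ)/def2-TZVP, 7.0 kcal/mol at M06-2X/6-31G(d), 1.8 kcal/mol at PBE0-D3(BJ)/def2-SVP and 11.6 kcal/mol at ωB97M-V/def2-TZVP. And a solvent model? At the polar end, going from the gas phase to the SMD (solvation model based on density) continuum model of acetonitrile at B3LYP-D3(BJ)/def2-SVP, in electronic energy, moves the barrier, counted from the separated molecules, by 0.1 kcal/mol, which counts as about the same. For the other solvent, going from the gas phase to the SMD (solvation model based on density) continuum model of toluene at B3LYP-D3(BJ)/def2-SVP, in electronic energy, moves the barrier, counted from the separated molecules, by 0.5 kcal/mol, which counts as about the same.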